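The forecaster thought at once of a methyl group swapping one neighbour for the next. Drawn out, the step is `CC(C)(O)[N:8](O)[O:4][CH3:5]>>CC(C)(O)[N+:8](O)([O-:4])[CH3:5]`. In the reactant `[CH3:5][O:4][N:8](O)C(C)(C)O` the methyl carbon C5 hangs on the oxygen O4, and O4 is bonded to the nitrogen N8, which also bears a hydroxyl group and a tertiary carbon with two methyl groups and a hydroxyl group of its own. In the product `CC(C)(O)[N+:8]([CH3:5])([O-:4])O` the methyl carbon is bonded to N8, the nitrogen is drawn with a formal positive charge and O4 with a formal negative one. So C5-N8 forms and C5-O4 breaks, and the three reacting atoms make a ring of three at the saddle point.

The forecaster reasoned that a plain methyl group has nothing to support a radical or a cation on the migrating carbon. It expected one transition state, with the methyl carbon bound to both heteroatoms at once. The forecaster argued that the two substituents on nitrogen pull electrons weakly, and that they would make the nitrogen a poorer taker of the methyl group. The forecaster judged that a product with separated formal charges, with no solvent around it, should lie above the neutral reactant. From this the forecaster concluded that the transition state would be late. It expected the new bond to nitrogen to be well developed and the bond to oxygen to be stretched considerably. The forecaster thought that a carbon squeezed between two first-row atoms at a narrow angle would be costly in itself, and that the energy difference between the two sides should come on top of that cost.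

Now the calculated geometry. The saddle point shows C5-N8 at 1.84 Å and C5-O4 at 1.91 Å at the transition state. A word on terms for what comes next: bond orders are Wiberg bond orders in the IAO basis and charges are IAO charges, at B3LYP-D3(BJ)/def2-SVP on the data set's geometries. The methyl carbon has C5-N8 with a bond order of 0.48 at the transition state and C5-O4 with a bond order of 0.38, while the calculation gives N8-O4 with a bond order of 1.12. On how far each has changed: C5-N8 has made 51% of its change in bond order, and C5-O4 has made 65% of its change in bond order. As a summary of both, on average the two forming and breaking bonds stand at 58% of their change in bond order, and the calculation gives a synchronicity of 0.88 at the transition state. The charges at the three ring atoms come out as a charge of 0.17 e on N8 at the transition state, a charge of -0.14 e on C5 and a charge of -0.54 e on O4.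

The next question is what the three-membered arrangement costs. For the energies, the level is B3LYP-D3/TZVP in the gas phase and the energies are given in electronic energy, unless something else is named; a barrier is counted from the reactant as the data set optimised it on its own. Bond orders and charges are ours, at B3LYP-D3(BJ)/def2-SVP on the geometries of the RGD1 data set; the energies are that set's own, at B3LYP-D3/TZVP; the set assigned the saddle point to this reaction with a trained classifier, and it reports no path followed from it at a DFT level. The calculation gives a barrier in electronic energy at B3LYP-D3/TZVP in the gas phase (above the reactant as the data set optimised it on its own) that comes to 69.0 kcal/mol. Between the two sides it gives a reaction energy in electronic energy at B3LYP-D3/TZVP in the gas phase (between the molecules of the two sides, each as the data set optimised it on its own) that comes to -2.0 kcal/mol. For the way back the calculation gives a 71.0 kcal/mol reverse barrier in electronic energy at B3LYP-D3/TZVP in the gas phase (above the product as the data set optimised it on its own).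

That leaves the verdicts, item by item. On the bond to nitrogen: the blind forecast of 1.92 Å for C5-N8 at the transition state is 0.08 Å longer than the calculated value and counts as a hit. On the bond to oxygen: the forecast of 2.00 Å for C5-O4 is 0.09 Å longer than the calculated value and counts as a hit. On the position of the saddle point: the blind forecast that the transition state would be late does not hold: the saddle point is central. On the height of the barrier: the blind forecast of 58.0 kcal/mol for the barrier in electronic energy at B3LYP-D3/TZVP in the gas phase (above the reactant as the data set optimised it on its own) lies 11.0 kcal/mol under the calculated value.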